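This case is best read from the drawing outward. The azide `COC(=O)[N:5]=[N+:6]=[N-:7]` and the alkyne `C[C:9]#[C:2]C=O` each bring two reacting ends, and in each molecule those ends carry different neighbours. In the azide, N5 is the nitrogen that bears the methoxycarbonyl group, N6 is the central nitrogen, drawn with the formal positive charge, and N7 is the terminal nitrogen, drawn with the formal negative charge. In the alkyne, the two carbons of the triple bond differ as well: C9 bears the methyl group and C2 bears the aldehyde group. The reaction as drawn is `COC(=O)[N:5]=[N+:6]=[N-:7].C[C:9]#[C:2]C=O>>COC(=O)[n:5]1[n:6][n:7][c:2](C=O)[c:9]1C`.

As drawn, from left to right, this step is a 1,3-dipolar cycloaddition of an azide to an alkyne.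

Two bonds form, N5-C9 and N7-C2. The drawn product holds a ring of five atoms, three nitrogens and two carbons. In that ring, the methoxycarbonyl group on N5 and the methyl group on C9 stand on neighbouring atoms, and the aldehyde group on C2 stands next to N7. C9-C2 is a triple bond in the alkyne and a ring bond in the product, and N5-N6 and N6-N7 are ring bonds there too.

Three matters remain open beyond the drawing: where the transition state lies on the path, how high it stands, and how far the two forming bonds have come there. Following the path from the reactant end toward the product end takes these in turn. Throughout, energies are given in electronic energy at B3LYP-D3(BJ)/def2-SVP in the gas phase and a barrier is counted from the complex of the two partners, unless something else is named. By bond order is meant the Wiberg bond order in the IAO basis.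

Where does the transition state lie? The transition state is reached at 33% of the stretch of the path in which the bonds change. The pairs of atoms to look at are N5 with C9 and N7 with C2: the point at 33% of the stretch of the path in which the bonds change has an electronic energy at B3LYP-D3(BJ)/def2-SVP in the gas phase of 22.7 kcal/mol above the complex of the two partners, with 2.17 Å for N5-C9 (bond order 0.27), 2.19 Å for N7-C2 (0.29).

How high is the climb to the transition state? The calculation arrives at a barrier that comes to 22.7 kcal/mol above the complex of the two partners, in electronic energy at B3LYP-D3(BJ)/def2-SVP in the gas phase. Beside it stands a barrier that comes to 25.9 kcal/mol above the complex of the two partners, in electronic energy at ωB97M-V/def2-TZVP//B3LYP-D3(BJ)/def2-SVP in the gas phase.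

How far have the two forming bonds come at the transition state, and is it early or late? Early or late is judged here by the bond orders: on average the two forming bonds have come 23% of their way at the transition state (early under 40%, late over 60%), which makes it early; the place on the way, in per cent of the stretch, is a second measure.

The path runs in one stage.

Then N5-C9 and N7-C2 are the bonds to look at again: the point at 99% of the stretch of the path in which the bonds change has an electronic energy at B3LYP-D3(BJ)/def2-SVP in the gas phase of 35.3 kcal/mol below the complex of the two partners, with 1.48 Å for N5-C9 (bond order 1.11), 1.40 Å for N7-C2 (1.22).

From the point at 99% of that stretch the energy has 27.6 kcal/mol yet to fall to the minimum at the product end of the path. The whole step has a reaction energy that comes to -62.9 kcal/mol between the minima at the two ends of the path, in electronic energy at B3LYP-D3(BJ)/def2-SVP in the gas phase.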